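Question: for the ring closure `C/[C:1](N)=[CH:7]/[N:4]=[C:8](\C)N>>C[C:1]1(N)[CH:7]=[N:4][C:8]1(C)N`, what would one forecast from the structures alone for the barrier, for the length of the forming bond and for the position of the transition state, and what does the calculation give?

The forecaster thought at once of a ring closure of a conjugated chain of four atoms. As drawn, the chain in `C/[C:1](N)=[CH:7]/[N:4]=[C:8](\C)N` runs from C1 through C7 and N4 to C8. In `C[C:1]1(N)[CH:7]=[N:4][C:8]1(C)N` the two ends are joined, so a ring of four atoms results. C8-C1 forms. C1-C7 drops to a single bond, C7-N4 rises to a double bond, and C8-N4 drops to a single bond. Both C1 and C8 carry a methyl group and an amino group.

The forecaster reasoned that the closed ring should be the less stable partner of the two. It reasoned that the small ring would cost energy and that conjugation would be given up on closure. The forecaster argued that joining two carbons that each bear a methyl and an amino group would make the closure harder still. It thought that the amino groups would stabilise the open chain and that this support would be forfeited in the ring. The forecaster concluded that the barrier should exceed that of a bare hydrocarbon closure. The forecaster inferred that the transition state should be late, because the step was expected to cost energy. It pictured the end carbons as already pyramidal and rotated there, and it expected the forming bond to sit at the distance it thought typical of closures of this kind.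

Now the calculation, geometry before energy. On the course of the closure, the path runs in one stage. At the saddle point the calculation gives C8-C1 at 2.16 Å at the transition state, and in the ring it gives C8-C1 at 1.60 Å at the product end of the path. A word on definitions: charges are IAO charges and bond orders are Wiberg bond orders in the IAO basis, at B3LYP-D3(BJ)/def2-SVP. The calculation finds C8-C1 with a bond order of 0.44 at the transition state, and C8-C1 stands at 47% of its change in bond order. The other three bonds of the ring appear as C1-C7 with a bond order of 1.23, C7-N4 with a bond order of 1.63 and C8-N4 with a bond order of 1.18. For the two ends of the chain the calculation gives C1 with a charge of 0.07 e at the reactant end of the path and C8 with a charge of 0.27 e. At the saddle point it gives C1 with a charge of 0.00 e at the transition state and C8 with a charge of 0.26 e.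

The energies need a convention: unless something else is named, an energy here is an electronic energy at ωB97M-V/def2-TZVP on geometries from B3LYP-D3(BJ)/def2-SVP in the gas phase, and a barrier is counted from the minimum at the reactant end of the path. The calculation gives a barrier of 50.9 kcal/mol in electronic energy above the minimum at the reactant end of the path at ωB97M-V/def2-TZVP//B3LYP-D3(BJ)/def2-SVP in the gas phase. For the whole step it gives a reaction energy of 19.8 kcal/mol in electronic energy between the minima at the two ends of the path at ωB97M-V/def2-TZVP//B3LYP-D3(BJ)/def2-SVP in the gas phase. As a check across methods, on this one geometry the barrier in electronic energy above the minimum at the reactant end of the path in the gas phase comes to 51.8 kcal/mol at B3LYP-D3(BJ)/def2-SVP, 53.3 kcal/mol at M06-2X/def2-TZVP and 50.9 kcal/mol at ωB97M-V/def2-TZVP.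

The verdicts come guess by guess. On the height of the climb, the blind forecast of 40.0 kcal/mol for the barrier in electronic energy above the minimum at the reactant end of the path at ωB97M-V/def2-TZVP//B3LYP-D3(BJ)/def2-SVP in the gas phase came out 10.9 kcal/mol too low. On the forming bond, the blind forecast of 2.15 Å for C8-C1 at the transition state came out 0.01 Å too short, which counts as a hit. On where the saddle point stands along the path, the blind forecast that the transition state would be late does not hold: the transition state is central.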